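How high is the barrier when bromoketene adds to difluoroacetaldehyde, and how far does that figure differ from one calculation to the next?

Let us start from the drawing, `O=[C:8]=[CH:9]Br.FC(F)[CH:6]=[O:4]>>O=[C:8]1[C@H:9](Br)[C@H:6](C(F)F)[O:4]1`, and read off what sits on each reacting atom. In the ketene `O=[C:8]=[CH:9]Br`, C9 is the end carbon: it carries a bromine atom and one hydrogen, and a double bond joins it to C8. C8 has two neighbours, C9 on one side and an unlabelled oxygen on the other, with a double bond to each. In the aldehyde `[O:4]=[CH:6]C(F)F`, C6 bears one hydrogen and the difluoromethyl group, and a double bond ties it to O4. O4 has no other neighbour.

Now look at the other side of the arrow. In the product `O=[C:8]1[O:4][C@@H:6](C(F)F)[C@H:9]1Br`, C9 is bonded to C6, and C8 is bonded to O4. The drawing fixes this pairing: carbon to carbon at one end, carbon to oxygen at the other. Walk round the product from C8 through C9 and C6 to O4, and you arrive back at C8. The drawn product is therefore a four-membered ring of three carbons and one oxygen, a lactone whose carbonyl oxygen stands outside the ring.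

The substituents stay where they were. The bromine atom remains on C9, the difluoromethyl group remains on C6, and the two groups now stand on neighbouring ring carbons. C8 keeps its unlabelled oxygen as a carbonyl group. C9 and C6 each have four different substituents in the product, and the drawing gives both a defined configuration. Two new bonds must form to reach this structure, and no bond breaks as drawn. That leaves the height of the saddle point between the two sides.

Each number in a solvent rests on single points at the gas-phase geometries, in electronic energy at B3LYP-D3(BJ)/def2-SVP, and is set against the gas phase; the barrier is counted from the complex of the two partners; up to 0.5 kcal/mol counts as about the same. For this step the calculation arrives at a barrier of 20.4 kcal/mol in the gas phase. In the conductor-like model acetonitrile lowers the barrier by 1.2 kcal/mol and toluene lowers it by 0.7 kcal/mol. In SMD acetonitrile lowers the barrier by 2.3 kcal/mol and toluene lowers it by 1.5 kcal/mol. For acetonitrile SMD leaves the barrier 1.1 kcal/mol below the conductor-like model's, the larger of the two gaps between the models. Charges are IAO charges. The labelled atoms are C9 and C8 of the ketene and C6 and O4 of the aldehyde: C9-C6 and C8-O4 form, C9-C8 drops to a single bond, and C6-O4 drops to a single bond. Signs aside, the labelled atoms bear about as much charge at the transition state as at the reactant end of the path. Take 100 steps computed alike whose labelled atoms bear about as much charge, signs aside, at the transition state: acetonitrile in the conductor-like model lowers the barrier in 48 of them, leaves it about the same in 35 and raises it in 17; this step is among the 48 with the lower barrier; in SMD acetonitrile lowers this step's barrier.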